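In `C[C@H:6]1[C:8](=O)[CH:7]=[C:5]1c1ccc([N+](=O)[O-])cc1>>C/[CH:6]=[C:5](\c1ccc([N+](=O)[O-])cc1)[CH:7]=[C:8]=O`, C6 bears a methyl group and one hydrogen, and it is the stereogenic centre of the reactant. Its ring neighbour C5 bears a phenyl ring with a nitro group in the para position and carries no hydrogen. C7 bears one hydrogen, and C8 is a carbonyl carbon with its oxygen. The reactant is a ketone whose carbonyl carbon belongs to a four-membered carbon ring: C8 is bonded to C6 and C7, C6 to C5, and C5 to C7 by the ring's double bond. The ring opens where C8-C6 breaks. Around the remaining chain of atoms the bonding shifts: C5-C6 rises to a double bond, C7-C5 drops to a single bond, and C8-C7 rises to a double bond. The product is an open chain in which C8 has two double bonds, one to C7 and one to its oxygen, and the new double bond at C6 is drawn with the methyl group on the same side as the nitrophenyl ring.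

For this reaction's class there is a card (the numbers of one class's reactions, counted together), made from 41 reactions that we computed ourselves; as drawn, each is an electrocyclic ring opening of a cyclobutenone to a vinylketene; these reactions all start from a 4-methylcyclobutenone with a group at position 3; of each the card counts the path that forms the new stereogenic double bond in the (Z) form. Measured from the minimum at the reactant end of the path, every barrier here is an electronic energy at ωB97M-V/def2-TZVP//B3LYP-D3(BJ)/def2-SVP in the gas phase. The barriers on the card centre on a median of 27.9 kcal/mol and, for eight of ten, stay between 27.0 kcal/mol and 31.3 kcal/mol. The card checks itself: one member is left out and estimated by the median of the rest, and so each in turn; the mean miss is 1.0 kcal/mol, and for 83% of the members the estimate comes within two kcal/mol. The card's estimate for this reaction, made without it, comes to 27.9 kcal/mol. 27.7 kcal/mol is the barrier from this reaction's own calculation. Held against the range that eight in ten of the card's barriers fill, this barrier lies inside it. Estimate and calculation lie 0.2 kcal/mol apart, the estimate too high; on the mean the card errs by 1.0 kcal/mol, so this miss is the smaller. At the saddle point, C8-C6 measures 2.08 Å to 2.12 Å in eight of ten of the card's reactions, 2.09 Å by the card's estimate and 2.09 Å in the calculation.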